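`COC[C:5]1=[CH:3][C:9](=O)[C@@H:4]1[Si](C)(C)C>>COC/[C:5]([CH:3]=[C:9]=O)=[CH:4]\[Si](C)(C)C`

`C[Si](C)(C)[C@@H:4]1[C:9](=O)[CH:3]=[C:5]1c1ccccn1>>C[Si](C)(C)/[CH:4]=[C:5](\c1ccccn1)[CH:3]=[C:9]=O`

Each of the two reactions drawn here, read from left to right, is an electrocyclic ring opening of a cyclobutenone to a vinylketene.

What stays the same in the methoxymethyl member and the 2-pyridyl member is the ring and every reacting atom. Each starting material is a four-membered ring made of carbon alone, with a ketone and one carbon-carbon double bond in it. C9 is the carbonyl carbon, C3 is the ring carbon that carries a hydrogen, C5 is its double-bonded neighbour, and C4 closes the ring between C5 and C9. C4 carries a hydrogen and a trimethylsilyl group in both members.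

One bond breaks, C9-C4, and that is where the ring opens. No new bond forms between atoms that were apart. C3-C5 drops to a single bond, while C9-C3 and C5-C4 each rise to a double bond.

The one group that is changed sits on C5. In the methoxymethyl member, C5 carries a methylene joined to the oxygen of a methyl ether. In the 2-pyridyl member, C5 carries a pyridine ring, attached through the ring carbon next to the nitrogen. C5 is no end of the breaking bond: it is the direct neighbour of C4, which is one end, and both of its ring bonds are among those that change.

Each product is an open chain: a ketene unit made of the oxygen, C9 and C3, joined at C3 to C5, with an alkene end at C4 that bears the silyl group.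

All barriers here are electronic energies in the gas phase; the energies at both levels rest on the geometries optimised at B3LYP-D3(BJ)/def2-SVP; at 1.0 kcal/mol or less a gap counts as too close to call; the two barriers have one kind of zero: the reactant at its lowest located minimum.

At B3LYP-D3(BJ)/def2-SVP, the methoxymethyl member has a barrier of 26.0 kcal/mol and the 2-pyridyl member one of 24.9 kcal/mol: the 2-pyridyl member has the lower one, by 1.1 kcal/mol.

At ωB97M-V/def2-TZVP one finds a barrier of 28.9 kcal/mol for the methoxymethyl member and of 28.0 kcal/mol for the 2-pyridyl member, a gap of 0.9 kcal/mol: too close to call.

With the change of level the methoxymethyl member's barrier moves by +2.9 kcal/mol and the 2-pyridyl member's by +3.1 kcal/mol: the gap (the 2-pyridyl member's barrier less the methoxymethyl member's) goes from -1.1 kcal/mol to -0.9 kcal/mol and so moves by 0.2 kcal/mol.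

For the 350 pairs counted in this class, which 307 reactions make up, a gap moves by 0.5 kcal/mol in the median where a barrier moves by 3.1 kcal/mol (sizes alone), and by 0.9 kcal/mol or less in eight pairs of ten; where the gap is called at B3LYP-D3(BJ)/def2-SVP, in 237 pairs, the order holds at ωB97M-V/def2-TZVP in 192, turns in none and is too close to call in 45; this pair is one of those counted.

Where a further pair of the class comes in, the estimate of the gap at ωB97M-V/def2-TZVP is the gap at B3LYP-D3(BJ)/def2-SVP, to within 0.9 kcal/mol in eight cases of ten; the barriers themselves move at least twice as far: 3.1 kcal/mol in the median against 0.5 kcal/mol; none of these numbers says how accurate either level is.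

For this pair the gap's move is 0.2 kcal/mol: within the 0.9 kcal/mol of eight in ten; the order of the two is called at B3LYP-D3(BJ)/def2-SVP and too close to call at ωB97M-V/def2-TZVP.

How often such an estimate holds was counted on some computed cases of the class; for further cases it may hold less often.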